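The bonds that have to be made and broken carry their atom labels in the reaction `COC(=O)[C:7](Br)=[CH2:1].C[C:3](=[O:5])[O:2][OH:4]>>COC(=O)[C@@:7]1(Br)[CH2:1][O:4]1.C[C:3]([OH:5])=[O:2]`. As drawn, from left to right, this step is an epoxidation of an alkene by a peracid (the Prilezhaev reaction). The alkene on the left has its double bond between C1 and C7. C1 is a methylene end, bearing two hydrogens and no other group. C7 bears a bromine atom and the methyl ester group, whose carbonyl carbon is bonded directly to C7, so both substituents stand on the same alkene carbon. The second molecule is peracetic acid. Its C3 bears a methyl group, is double-bonded to O5 and single-bonded to O2; O2 is bonded to O4, and O4 holds H4. Three bonds have to form: C1-O4, C7-O4 and H4-O5. Two have to break: O4-O2 and O4-H4. O4 thus passes from the peracid to the two alkene carbons, and H4 passes from O4 to O5, an oxygen of the same molecule. Three other bonds change their order as drawn: C1-C7 drops to a single bond, C3-O5 drops to a single bond, and O2-C3 rises to a double bond. The bromine atom, the ester group and the methyl group on C3 keep their bonds throughout. New in the first product is a three-membered ring of C1, C7 and O4, in which C7 is a stereocentre drawn in one configuration. New in the second is the carboxylic acid group of acetic acid, with the former H4 on O5.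

On geometries from B3LYP-D3(BJ)/def2-SVP throughout: electronic energies in the gas phase, with barriers from the separated molecules. This step's barrier is 32.2 kcal/mol at M06-2X/def2-TZVP and 29.5 kcal/mol at ωB97M-V/def2-TZVP: it moves by -2.7 kcal/mol. The 176 steps of its class computed alike show -3.9 kcal/mol in the median for that change, eight of ten between -4.4 kcal/mol and -3.1 kcal/mol: this step lies over the upper end of that span. A next step of this class computed alike: its barrier at M06-2X/def2-TZVP plus the class's median, give or take 0.8 kcal/mol, is what to expect at ωB97M-V/def2-TZVP: it held in eight of ten or more of these steps. This step's own sum, 28.3 kcal/mol, misses its barrier at ωB97M-V/def2-TZVP by 1.2 kcal/mol: more than the allowance; without the median added the miss is 2.7 kcal/mol; this step is one of the 176 steps counted.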